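In `[CH3:6][OH:3].C/[N:2]=[CH:9]/C1CC1>>[CH2:6]=[O:3].C[NH:2][CH2:9]C1CC1`, C6 of the alcohol bears three hydrogens, H6 among them, and a single bond to O3, and O3 bears H3. The partner is the imine `C/[N:2]=[CH:9]/C1CC1`: N2 bears a methyl group and is doubly bonded to C9, and C9 bears one hydrogen and a cyclopropyl group. The step drawn here, read from left to right, is an uncatalysed transfer of two hydrogens from an alcohol to an imine. The alcohol is methanol, with one carbon, one oxygen and four hydrogens. The cyclopropyl group is a three-membered ring of carbon atoms, drawn intact on both sides of the arrow, and it is joined to C9 through one ring carbon. Two hydrogens change their partners. H6 passes from carbon to carbon: H6-C6 breaks and H6-C9 forms. H3 passes from oxygen to nitrogen: O3-H3 breaks and H3-N2 forms. The two bonds between heavy atoms change in order within their own molecules: C6-O3 rises to a double bond, and C9-N2 drops to a single bond. The hydrogens are the only atoms that change molecule: C6 and C9 stand in separate molecules on both sides of the arrow, as do O3 and N2. The products are formaldehyde, `[CH2:6]=[O:3]`, with its new double bond and with O3 now free of hydrogen, and the secondary amine `C[NH:2][CH2:9]C1CC1`, in which C9 is a methylene group between N2 and the cyclopropyl group, and N2 bears a methyl group, the former H3 and C9. Both barriers are electronic energies in the gas phase, counted from the separated molecules, on geometries from B3LYP-D3(BJ)/def2-SVP. This step's barrier is 21.0 kcal/mol at B3LYP-D3(BJ)/def2-SVP and 31.2 kcal/mol at ωB97M-V/def2-TZVP: it moves by +10.2 kcal/mol. That move has a median of +10.8 kcal/mol in its class (92 steps computed alike) and runs from +10.2 kcal/mol to +11.9 kcal/mol in eight of ten: this step lies at the lower edge of that span. Add the class's median to a barrier at B3LYP-D3(BJ)/def2-SVP: in eight of ten or more of these steps the sum lay within 1.1 kcal/mol of the barrier at ωB97M-V/def2-TZVP; on a next step of the class allow for as much. On this step itself 21.0 kcal/mol with the median added gives 31.8 kcal/mol, 0.6 kcal/mol from the 31.2 kcal/mol at ωB97M-V/def2-TZVP: within that allowance; with nothing added the two barriers lie 10.2 kcal/mol apart; this step is one of the 92 steps counted.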